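`C[CH2:8][CH2:4][NH:7]C=O`

C8-H4 has to form, and C4-H4 and C8-C4 have to break, in the reaction `C[CH2:8][CH2:4][NH:7]C=O>>O=C[NH+:7]=[CH-:4].C[CH3:8]`. A class here gathers steps in which the same bonds change; in this step a carbon-hydrogen bond forms, a carbon-carbon bond breaks, a carbon-hydrogen bond breaks and a carbon-nitrogen single bond becomes a double bond; its fellow members are steps that start from one molecule, from two public data sets, recomputed here. Membership goes by the changing bonds and by which of them share an atom, not by what else the molecule bears; the largest member has 10 non-hydrogen atoms. The reactant `C[CH2:8][CH2:4][NH:7]C=O` is a formamide: N7 bears a formyl group, one hydrogen and a propyl chain attached through C4. C4 is the methylene carbon on nitrogen, and its two hydrogens are H4 and one unlabelled atom. C8 is the middle methylene of the chain, bonded to C4 on one side and to the terminal methyl group on the other. One molecule enters the step and two leave it. C4-H4 breaks, C8-C4 breaks and C8-H4 forms. At the saddle point C4, C8 and H4 make up a ring of three atoms, and N7 lies outside it. C4-N7 rises to a double bond. In the product `[CH-:4]=[NH+:7]C=O`, C4 now bears one hydrogen and a formal negative charge, and N7 bears a formal positive charge. The other product, `C[CH3:8]`, is ethane, in which C8 bears three hydrogens, the former H4 among them, and the methyl group. The two barriers are taken from the minimum at the reactant end of the path; one level serves throughout, B3LYP-D3(BJ)/def2-SVP in the gas phase, for geometries and harmonic frequencies too; in this class one molecule passes through the saddle point. To the electronic barrier is added the change in zero-point energy, the energy that a molecule's vibrations keep even at absolute zero. This step's barrier goes from 85.2 kcal/mol in electronic energy to 80.0 kcal/mol with zero-point energy: by -5.2 kcal/mol. -5.0 kcal/mol is the median correction over 89 of the class's steps, and -5.6 kcal/mol to -4.2 kcal/mol holds four in five of them; the step told here lies inside that range. Taking 5.0 kcal/mol off the electronic barrier of each of these steps gave the one with zero-point energy to within 0.8 kcal/mol in at least four cases in five: the margin to keep. On this step the rule predicts 80.2 kcal/mol, the calculation finds 80.0 kcal/mol, 0.2 kcal/mol away, inside the margin.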